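`C[CH:5](C)[NH:4][C:7](C)(C)[NH:8]O`

Read the drawing from the middle outward. C7 carries two methyl groups and sits between two nitrogens, N4 and N8. N4 holds a hydrogen and also the isopropyl carbon C5, which has two methyl groups and a hydrogen of its own. N8 holds a hydrogen and a hydroxyl group. The reaction as drawn is `C[CH:5](C)[NH:4][C:7](C)(C)[NH:8]O>>C[C:7](C)=[NH:4].C[CH:5](C)[NH:8]O`. So C5 moves from one nitrogen to the other: C5-N4 breaks, C5-N8 forms, C7-N8 breaks, and C7-N4 rises to a double bond. The four atoms C5, N4, C7 and N8 form a ring of four atoms at the transition state.

The forecaster reasoned that C5 would have no empty orbital or lone pair to ease a shift between two nitrogens, so the transfer should be costly. The forecaster reasoned that losing N8 from C7 would leave a carbon stabilised by its two methyl groups and by the lone pair on N4. The forecaster thought N8 would then have a lone pair free to attack C5. It expected C7-N8 to lengthen and largely break before C5-N8 could form. The forecaster concluded that the path would run in two stages, with fragmentation at C7 expected ahead of the transfer of C5. A transition state balancing one partly broken and one partly formed bond should be central.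

Now for what the calculation finds. Unless something else is named, an energy here is an electronic energy at B3LYP-D3(BJ)/def2-SVP in the gas phase, and a barrier is counted from the minimum at the reactant end of the path. Bond orders are Wiberg bond orders in the IAO basis and charges are IAO charges.

Start with C5-N8, C5-N4 and C7-N8 at a point on the way up. 24% into the stretch of the path in which the bonds change, the electronic energy at B3LYP-D3(BJ)/def2-SVP in the gas phase stands at 73.7 kcal/mol above the minimum at the reactant end of the path; C5-N8 is 2.26 Å long (bond order 0.18), C5-N4 is 2.26 Å long (0.64), C7-N8 is 1.50 Å long (0.91).

Where does the transition state lie? The transition state lies at 39% of the stretch of the path in which the bonds change. The blind forecast that the transition state would be central does not hold: judged by how far the bond changes have come at the transition state, 38% on average (under 40% early, over 60% late), the transition state is early; the per cent of the stretch says where it lies on the way, which is another measure.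

How high is the climb to it? The calculation gives a barrier of 85.6 kcal/mol in electronic energy above the minimum at the reactant end of the path at ωB97M-V/def2-TZVP//B3LYP-D3(BJ)/def2-SVP in the gas phase. Beside it stands a barrier of 80.2 kcal/mol in electronic energy above the minimum at the reactant end of the path at B3LYP-D3(BJ)/def2-SVP in the gas phase. The blind forecast of 52.0 kcal/mol for the barrier in electronic energy above the minimum at the reactant end of the path at B3LYP-D3(BJ)/def2-SVP in the gas phase came out 28.2 kcal/mol too low.

Do the bonds change together or one after the other? Along the path C5-N4 changes before C7-N8. On the two bonds at N8, C5-N8 is half changed at 45% of the stretch of the path in which the bonds change, and C7-N8 is half changed at 69% of that stretch. The blind forecast that C7-N8 would change before C5-N8 along the path does not hold: along the path C7-N8 lags behind C5-N8. As to the shape of the path, the forecast that the path would run in two stages does not hold: the path runs in one stage.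

The bond to watch next is C7-N8, with C5-N8 and C5-N4 beside it. 76% into the stretch of the path in which the bonds change, the electronic energy at B3LYP-D3(BJ)/def2-SVP in the gas phase stands at 45.4 kcal/mol above the minimum at the reactant end of the path; C5-N8 is 1.59 Å long (bond order 0.90), C5-N4 is 2.75 Å long (0.03), C7-N8 is 1.86 Å long (0.38). At 76% of that stretch the path is not yet at its end: the energy there lies 40.1 kcal/mol above the minimum at the product end of the path. The step comes out with a 5.3 kcal/mol reaction energy in electronic energy between the minima at the two ends of the path at B3LYP-D3(BJ)/def2-SVP in the gas phase.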